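`[CH2:8]=[CH:4][CH:1]=[O:6].CC(C)O[CH:3]=[C:5](C)C`

The isopropoxy group sits on C3 of `C[C:5](C)=[CH:3]OC(C)C`, and two methyl groups sit on C5, at the other end of its double bond. In `[CH2:8]=[CH:4][CH:1]=[O:6]`, C1 carries the oxygen O6 and C8 is the methylene end of the chain. The whole step as drawn is `[CH2:8]=[CH:4][CH:1]=[O:6].CC(C)O[CH:3]=[C:5](C)C>>CC(C)O[C@@H:3]1[O:6][CH:1]=[CH:4][CH2:8][C:5]1(C)C`. Two bonds form: C8-C5 forms at the carbon end and O6-C3 closes the ring. C8-C4 drops to a single bond. C1-O6 drops to a single bond. C5-C3 drops to a single bond. C4-C1 rises to a double bond.

The step drawn here, read from left to right, is a hetero-Diels-Alder reaction of a heterodiene with an alkene.

From the structures alone the forecaster reasoned that the oxygen on C3 would push electron density onto C5, and that C8 would be the electron-poor end of the other partner. The main charge-transfer interaction should run through C8-C5, so C8-C5 should form ahead of O6-C3. The forecaster expected a single transition state with no intermediate, since no solvent would be there to stabilise separated charge. The forecaster also guessed a value for the barrier from the heating it thought such a reaction would need. The forecaster reasoned that the lagging O6-C3 would keep the transition state unlike the product, and it concluded that the transition state would be early.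

Now to the calculation. For everything that comes next, the setting, unless another is named: electronic energy, B3LYP-D3(BJ)/def2-SVP, the gas phase, with a barrier measured from the complex of the two partners. By bond order is meant the Wiberg bond order in the IAO basis, by charge the IAO charge.

Where does the transition state lie? The transition state lies at 36% of the stretch of the path in which the bonds change. C8-C5 and O6-C3 are the bonds to look at: the point at 36% of the stretch of the path in which the bonds change has an electronic energy at B3LYP-D3(BJ)/def2-SVP in the gas phase of 16.1 kcal/mol above the complex of the two partners, with 1.92 Å for C8-C5 (bond order 0.54), 2.52 Å for O6-C3 (0.15). The blind forecast that the transition state would be early holds: the two forming bonds have made 36% of their change in bond order at the transition state, on average: by that measure (under 40% early, over 60% late) it is early; where it lies on the way, in per cent of the stretch, is another measure.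

How high is the climb? The calculation gives a barrier that comes to 19.4 kcal/mol above the complex of the two partners, in electronic energy at ωB97M-V/def2-TZVP//B3LYP-D3(BJ)/def2-SVP in the gas phase, and beside it stands a barrier that comes to 16.1 kcal/mol above the complex of the two partners, in electronic energy at B3LYP-D3(BJ)/def2-SVP in the gas phase. The blind forecast of 18.0 kcal/mol for the barrier in electronic energy above the complex of the two partners at B3LYP-D3(BJ)/def2-SVP in the gas phase turned out 1.9 kcal/mol too high, which counts as a hit.

Do C8-C5 and O6-C3 change together or one after the other? The blind forecast that C8-C5 would change before O6-C3 along the path holds: along the path C8-C5 changes before O6-C3. C8-C5 reaches half of its change at 34% of the stretch of the path in which the bonds change, and O6-C3 reaches half of its change at 69% of that stretch. On the shape of the path, the blind forecast that the path would run in one stage holds: along the path the bonds change in one stage.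

Then O6-C3 is the bond to look at: the point at 100% of the stretch of the path in which the bonds change has an electronic energy at B3LYP-D3(BJ)/def2-SVP in the gas phase of 12.2 kcal/mol below the complex of the two partners, with 1.55 Å for C8-C5 (bond order 0.96), 1.57 Å for O6-C3 (0.82). The path goes on beyond the point at 100% of that stretch: the energy there is still 15.6 kcal/mol above the minimum at the product end of the path. The step comes out with a reaction energy of -27.8 kcal/mol between the minima at the two ends of the path, in electronic energy at B3LYP-D3(BJ)/def2-SVP in the gas phase.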